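Notes to self: start with who sits where in `COC(=O)C[N:8]=[N+:4]=[N-:6].CO/[CH:3]=[CH:5]/C>>COC(=O)C[N:8]1[N:4]=[N:6][C@H:3](OC)[C@H:5]1C`. N8 carries a methylene, and that methylene carries the ester group. N4 stands in the middle of the azide chain, and N6 is its free end, with no substituent. C3 carries the methoxy group and one hydrogen, and C5 carries the methyl group and one hydrogen. N8-C5 and N6-C3 are the two bonds that form. C5-C3 drops to a single bond, and N8-N4 drops to a single bond. The product `COC(=O)C[N:8]1[N:4]=[N:6][C@H:3](OC)[C@H:5]1C` holds a ring of five atoms, with the methoxy group on C3 and the methyl group on C5.

The step drawn here, read from left to right, is a 1,3-dipolar cycloaddition of an azide to an alkene.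

From these groups the forecaster reasoned that the methoxy group should make the alkene a good electronic match for the azide. It reasoned that this match should ease the climb compared with an unactivated alkene. It thought that the azide would still have to bend and that the alkene would have to give up its conjugation with the oxygen lone pair. For the overall energy the forecaster argued that trading two pi bonds for two new sigma bonds should release plenty. It expected the lost delocalisation of the azide to take back part of that gain.

Convention for everything below: unless something else is named, an energy here is an electronic energy at ωB97M-V/def2-TZVP on geometries from B3LYP-D3(BJ)/def2-SVP in the gas phase and a barrier is counted from the separated molecules. The calculation places the saddle point at a barrier of 23.4 kcal/mol in electronic energy above the separated molecules at ωB97M-V/def2-TZVP//B3LYP-D3(BJ)/def2-SVP in the gas phase. The blind forecast of 19.0 kcal/mol for the barrier in electronic energy above the separated molecules at ωB97M-V/def2-TZVP//B3LYP-D3(BJ)/def2-SVP in the gas phase came out 4.4 kcal/mol too low.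

Now up the ladder of energies. Next comes a barrier of 24.0 kcal/mol in electronic energy with zero-point energy above the separated molecules at ωB97M-V/def2-TZVP//B3LYP-D3(BJ)/def2-SVP in the gas phase. The enthalpy of activation is the enthalpy of the saddle point minus that of the starting molecules: electronic energy with zero-point energy and thermal terms on top. For this kind the step has a barrier of 23.6 kcal/mol in enthalpy above the separated molecules at ωB97M-V/def2-TZVP//B3LYP-D3(BJ)/def2-SVP in the gas phase. Free energy brings a barrier of 36.5 kcal/mol in free energy (harmonic, 1 atm) above the separated molecules at ωB97M-V/def2-TZVP//B3LYP-D3(BJ)/def2-SVP in the gas phase. Treating the low modes after Grimme gives a barrier of 37.4 kcal/mol in free energy (low modes after Grimme, 1 atm) above the separated molecules at ωB97M-V/def2-TZVP//B3LYP-D3(BJ)/def2-SVP in the gas phase. Changing the standard state gives a barrier of 34.6 kcal/mol in free energy (harmonic, 1 M) above the separated molecules at ωB97M-V/def2-TZVP//B3LYP-D3(BJ)/def2-SVP in the gas phase for the harmonic treatment and a barrier of 35.5 kcal/mol in free energy (low modes after Grimme, 1 M) above the separated molecules at ωB97M-V/def2-TZVP//B3LYP-D3(BJ)/def2-SVP in the gas phase for the Grimme one.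

Now the zero of the count. The two partners can sit together as a complex, the minimum at the reactant end of the path, and that minimum is a starting point of its own. The same saddle point then stands at a barrier of 26.4 kcal/mol in electronic energy above the complex of the two partners at ωB97M-V/def2-TZVP//B3LYP-D3(BJ)/def2-SVP in the gas phase. Its free-energy counterpart is a barrier of 28.8 kcal/mol in free energy (harmonic, 1 M) above the complex of the two partners at ωB97M-V/def2-TZVP//B3LYP-D3(BJ)/def2-SVP in the gas phase.

Last, where the step leads. The path closes with a reaction energy of -27.9 kcal/mol in electronic energy between the minima at the two ends of the path at ωB97M-V/def2-TZVP//B3LYP-D3(BJ)/def2-SVP in the gas phase. The geometry method has a reaction energy of -22.0 kcal/mol in electronic energy between the minima at the two ends of the path at B3LYP-D3(BJ)/def2-SVP in the gas phase. The step also has a reaction energy of -32.5 kcal/mol in electronic energy between the separate, relaxed molecules of the two sides at ωB97M-V/def2-TZVP//B3LYP-D3(BJ)/def2-SVP in the gas phase. The blind forecast of -32.0 kcal/mol for the reaction energy in electronic energy between the separate, relaxed molecules of the two sides at ωB97M-V/def2-TZVP//B3LYP-D3(BJ)/def2-SVP in the gas phase came out 0.5 kcal/mol too high, which counts as a hit.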